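`C[S@:4](=[O:7])[CH2:9][CH2:5]c1cccc(Cl)c1>>C[S:4][OH:7].Clc1cccc([CH:5]=[CH2:9])c1`

`C[S@@:4](=[O:7])[CH2:9][CH2:5]C=O>>C[S:4][OH:7].O=C[CH:5]=[CH2:9]`

Read from left to right, both reactions drawn here are of one class: each is a sulfoxide syn elimination.

In both reactions the reacting core is one and the same: a methyl sulfoxide in which S4 carries the methyl group, the oxygen O7 and a two-carbon chain, with the methylene carbon C9 bound to S4 and C5 bound to C9. C5 bears H5, one of its hydrogens. H5 passes from C5 to O7: the H5-O7 bond forms, while H5-C5 and C9-S4 break in the same step. C5-C9 rises to a double bond, and S4-O7 drops to a single bond. The one group that is changed sits directly on C5, an atom that loses its bond to H5. In the 3-chlorophenyl member, C5 carries a benzene ring with a chlorine at the meta position relative to C5. In the formyl member, C5 carries an aldehyde carbon, double-bonded to oxygen and bearing a hydrogen. As drawn, neither group has a bond made or broken. Both members give the same sulfur product, a sulfenic acid in which S4 holds the methyl group and O7, with the former H5 now on O7. The other product is an alkene with its double bond between C5 and C9: a styrene that keeps its ring chlorine from the 3-chlorophenyl member, and propenal from the formyl member.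

Both levels are asked on one set of geometries, optimised at B3LYP-D3(BJ)/def2-SVP; both members' barriers are counted from the reactant at its lowest located minimum; the numbers compared are electronic energies in the gas phase; which barrier is the lower is said only for gaps over 1.0 kcal/mol.

At B3LYP-D3(BJ)/def2-SVP, the 3-chlorophenyl member has a barrier of 23.5 kcal/mol and the formyl member one of 13.7 kcal/mol; the formyl member's is the lower by 9.8 kcal/mol.

The 3-chlorophenyl member's barrier stands at 29.5 kcal/mol and the formyl member's at 19.6 kcal/mol at B3LYP-D3(BJ)/def2-TZVP, a gap of 9.9 kcal/mol with the formyl member as the lower.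

The barriers move by +6.0 kcal/mol for the 3-chlorophenyl member and by +5.9 kcal/mol for the formyl member between B3LYP-D3(BJ)/def2-SVP and B3LYP-D3(BJ)/def2-TZVP; the gap between the two, counted as the formyl member's barrier less the 3-chlorophenyl member's, changes from -9.8 kcal/mol to -9.9 kcal/mol, by 0.1 kcal/mol.

With 74 pairs of 69 reactions of this class counted, a barrier's move has a median size of 6.2 kcal/mol, a gap's move one of 0.7 kcal/mol, and eight of ten gaps move by no more than 1.5 kcal/mol; counted over the 59 pairs whose gap is called at B3LYP-D3(BJ)/def2-SVP: the same order at B3LYP-D3(BJ)/def2-TZVP in 54, the other order in none, too close to call in 5; this pair is among those counted.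

Should a further pair of this class come up, carry the gap over from B3LYP-D3(BJ)/def2-SVP to B3LYP-D3(BJ)/def2-TZVP unchanged and allow 1.5 kcal/mol, which covers eight cases of ten; against a gap's 0.7 kcal/mol, a barrier's own median move is 6.2 kcal/mol: twice as much or more; none of these numbers says how accurate either level is.

For this pair the gap's move is 0.1 kcal/mol: within the 1.5 kcal/mol of eight in ten; the pair's order holds: the formyl member has the lower barrier at B3LYP-D3(BJ)/def2-SVP and at B3LYP-D3(BJ)/def2-TZVP.

How often such an estimate holds was counted on some computed cases of the class; for further cases it may hold less often.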